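`C[S@+:2]([CH-:7]c1ccco1)[C:8](C)(C)[CH3:1]>>C[S:2][CH2:7]c1ccco1.C[C:8](C)=[CH2:1]`

`C[CH-:7][S@@+:2](C)[C:8](C)(C)[CH3:1]>>C[CH2:7][S:2]C.C[C:8](C)=[CH2:1]`

As drawn, from left to right, either reaction is an alpha',beta elimination of a free sulfonium ylide over five centres, the ylide carbon taking the beta hydrogen, giving an alkene and a sulfide.

In both reactions the sulfur atom S2 carries the same two groups, a methyl group and a tert-butyl group, and its third bond runs to the ylide carbon C7. S2 bears the formal positive charge and C7 the formal negative charge. The tert-butyl group is joined to S2 through its quaternary carbon C8, C1 is one of the three methyl carbons on C8, and H1 is a hydrogen on C1. In the same step H1-C7 forms, H1-C1 breaks, C8-S2 breaks and C1-C8 rises to a double bond. The one group that is changed stands on C7, an atom that gains a bond: the 2-furyl member has a 2-furyl group there, the methyl member a methyl group. The 2-furyl group is a five-membered ring of four carbons and one oxygen, attached through the ring carbon next to the oxygen. Both reactions give isobutene, which contains C8 and C1. The sulfide keeps S2 bonded to its methyl group and to C7, which now holds the former H1: the 2-furyl member gives methyl furfuryl sulfide, the methyl member ethyl methyl sulfide.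

No structure is optimised anew in the solvent model: the geometries are the gas-phase ones; the numbers compared are electronic energies at B3LYP-D3(BJ)/def2-SVP; both members' barriers are counted from the reactant at its lowest located minimum; which barrier is the lower is said only for gaps over 1.0 kcal/mol.

The 2-furyl member comes to a barrier of 14.1 kcal/mol in the gas phase, the methyl member to one of 9.4 kcal/mol; the gap is 4.7 kcal/mol, and the lower barrier is the methyl member's.

In a conductor-like polarizable continuum model of toluene one finds a barrier of 14.2 kcal/mol for the 2-furyl member and of 10.0 kcal/mol for the methyl member: the two lie 4.2 kcal/mol apart, and the methyl member has the lower barrier.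

Between the gas phase and the conductor-like model of toluene the two barriers move by +0.1 kcal/mol (the 2-furyl member) and +0.6 kcal/mol (the methyl member); the gap between the two, counted as the methyl member's barrier less the 2-furyl member's, changes from -4.7 kcal/mol to -4.2 kcal/mol, by 0.5 kcal/mol.

For the 51 pairs counted in this class, which 49 reactions make up, by size, the median move is 0.6 kcal/mol for a barrier and 0.1 kcal/mol for a gap, and eight gaps of ten move by 0.5 kcal/mol or less; the order that is called in the gas phase, in 17 pairs, stands in the conductor-like model of toluene in 15, is turned round in none and is too close to call in 2; the class's count takes in this pair too.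

Should a further pair of this class come up, the gap in the gas phase carries over to the conductor-like model of toluene as it is, within 0.5 kcal/mol in eight cases of ten; a single barrier is another matter: its median move, 0.6 kcal/mol, is at least twice the gap's, 0.1 kcal/mol; these numbers leave aside how near the continuum model comes to the truth.

With 0.5 kcal/mol, the move of this pair's gap lies within the allowance of 0.5 kcal/mol; the pair's order holds: the methyl member has the lower barrier in the gas phase and in the conductor-like model of toluene.

How often such an estimate holds was counted on some computed cases of the class; for further cases it may hold less often.

On the same geometries the more reliable ωB97M-V/def2-TZVP gives gas-phase barriers of 23.7 kcal/mol for the 2-furyl member and 18.9 kcal/mol for the methyl member.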